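Here is today's case, and I want you to read it from the left: `CCOC(=O)c1ccc(/[C:7]([N:9]=[N+:6]=[N-:8])=[N:4]\C)cc1>>CCOC(=O)c1ccc(-[c:7]2[n:9][n:6][n:8][n:4]2C)cc1`. What sits on the reacting atoms? C7 carries an aryl ring, and that ring bears an ethyl ester group para to C7. N4 carries a methyl group and is joined to C7 by a double bond. The third substituent on C7 is the azide group, a chain of N9, N6 and N8, with N9 bonded to C7 and N8 at the free end. Look at the formal charges on that chain: plus on N6, minus on N8. The double bond between C7 and N4 also has a drawn geometry, with the methyl group on the same side as the aryl ring. That places the azide chain opposite the methyl group.

What do you get on the right? Walk around the new ring from C7 to N9, N6, N8 and N4, then back to C7. You have counted a five-membered ring of one carbon and four nitrogens, a tetrazole. The methyl group stays on N4, and the aryl ring and the ester group stand untouched. The formal charges of the chain are gone from the drawing.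

So what has to happen? The free end of the chain, N8, has to reach N4, and N4-N8 is the one bond that forms. Nothing is marked as breaking, so you are looking at a ring closure within one molecule. Now follow the double bonds around the drawn ring: C7-N9 rises to a double bond, and N6-N9 and N4-C7 drop to single bonds.

How high is the pass for this closure? Each number in a solvent rests on single points at the gas-phase geometries, in electronic energy at B3LYP-D3(BJ)/def2-SVP, and is set against the gas phase; the barrier is counted from the minimum at the reactant end of the path; up to 0.5 kcal/mol counts as about the same. For this ring closure the calculation finds a barrier of 13.1 kcal/mol in the gas phase. In acetonitrile the conductor-like model lowers the barrier by 0.6 kcal/mol and SMD lowers it by 1.2 kcal/mol. In toluene the conductor-like model lowers the barrier by 0.3 kcal/mol and SMD lowers it by 0.9 kcal/mol: the first counts as about the same as in the gas phase. Acetonitrile and toluene leave the barrier about where the other does, 0.3 kcal/mol apart, both in the conductor-like model. The charges are IAO charges. The labelled atoms are C7, the carbon that bears the aryl ring, N4, the nitrogen that bears the methyl group, and N9, N6 and N8 of the azide chain; at them N4-N8 forms, C7-N9 rises to a double bond, and N6-N9 and N4-C7 drop to single bonds. Signs aside, the labelled atoms bear 0.24 e less charge at the transition state than at the reactant end of the path. In every 100 steps computed alike whose labelled atoms bear over 0.10 e less charge, signs aside, at the transition state, acetonitrile in the conductor-like model lowers the barrier in 31, raises it in 34 and leaves it about the same in 35: this step belongs to the 31 with the lower barrier; in SMD acetonitrile lowers this step's barrier.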